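Start with the ring in which the bonds change, and look for its atoms in the drawing: `CO[C:2]([O:3][C@H:4](c1cccnc1)[CH:8]=[CH2:6])=[CH2:1]>>CO[C:2](=[O:3])[CH2:1][CH2:6]/[CH:8]=[CH:4]\c1cccnc1`. Walk along the reactant with me. C1 is doubly bonded to C2, C2 is joined to O3, O3 to C4, C4 to C8, and C8 is doubly bonded to C6. A methoxy group stands on C2 and a pyridyl group on C4. At the saddle point these six atoms form a ring, in the shape of a boat.

Which bonds change? Compare the two sides of the drawing. C1-C6 forms and O3-C4 breaks. C2-O3 rises to a double bond, and so does C4-C8. C1-C2 drops to a single bond, and so does C8-C6. The step drawn here, read from left to right, is a Claisen-type [3,3]-sigmatropic rearrangement of an allyl vinyl or allyl aryl ether, sulfide or amine.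

Where was this saddle point found? At B3LYP-D3(BJ)/def2-SVP, along with the minima on both sides, and every other level in this case is a single point on those geometries. That leaves you three questions. How high is the barrier? What does each other level do to it? What does each level give for the reaction energy? What follows is electronic energy at B3LYP-D3(BJ)/def2-SVP in the gas phase, with each barrier counted from the reactant at its lowest located minimum, wherever nothing else is named.

Take the shifts in turn, one change of name at a time. Keep the basis set to begin with: from B3LYP-D3(BJ)/def2-SVP to B3LYP/def2-SVP//B3LYP-D3(BJ)/def2-SVP the barrier, counted from the reactant at its lowest located minimum, rises by 1.8 kcal/mol; both barriers are in electronic energy in the gas phase. Now change the basis set alone: from B3LYP-D3(BJ)/def2-SVP to B3LYP-D3(BJ)/def2-TZVP//B3LYP-D3(BJ)/def2-SVP the barrier, counted from the reactant at its lowest located minimum, falls by 1.3 kcal/mol; both barriers are in electronic energy in the gas phase. Next comes a different functional, on its first basis set: from B3LYP-D3(BJ)/def2-SVP to M06-2X/6-311+G(d,p)//B3LYP-D3(BJ)/def2-SVP the barrier, counted from the reactant at its lowest located minimum, rises by 6.3 kcal/mol; both barriers are in electronic energy in the gas phase. Give that functional its second basis set: from B3LYP-D3(BJ)/def2-SVP to M06-2X/def2-TZVP//B3LYP-D3(BJ)/def2-SVP the barrier, counted from the reactant at its lowest located minimum, rises by 6.9 kcal/mol; both barriers are in electronic energy in the gas phase. One more functional remains, on the basis set you have just seen: from B3LYP-D3(BJ)/def2-SVP to ωB97M-V/def2-TZVP//B3LYP-D3(BJ)/def2-SVP the barrier, counted from the reactant at its lowest located minimum, rises by 6.1 kcal/mol; both barriers are in electronic energy in the gas phase.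

And the barriers themselves? Read them in the same order of levels, with the geometry's own level at the head. The barrier in electronic energy above the reactant at its lowest located minimum in the gas phase, always with the saddle point and the minima on both sides as optimised at B3LYP-D3(BJ)/def2-SVP, comes to 21.6 kcal/mol at B3LYP-D3(BJ)/def2-SVP, 23.4 kcal/mol at B3LYP/def2-SVP, 20.3 kcal/mol at B3LYP-D3(BJ)/def2-TZVP, 27.9 kcal/mol at M06-2X/6-311+G(d,p), 28.5 kcal/mol at M06-2X/def2-TZVP and 27.7 kcal/mol at ωB97M-V/def2-TZVP.

Now turn to the product end of the step, with C1-C6 made and O3-C4 gone. What separates the two ends in energy? The step carries a reaction energy of -38.0 kcal/mol between the reactant and the product, each at its lowest located minimum, in electronic energy at B3LYP-D3(BJ)/def2-SVP in the gas phase. Beside it stands a reaction energy of -39.3 kcal/mol between the reactant and the product, each at its lowest located minimum, in electronic energy at B3LYP/def2-SVP//B3LYP-D3(BJ)/def2-SVP in the gas phase. With the basis set changed, the step has a reaction energy of -37.6 kcal/mol between the reactant and the product, each at its lowest located minimum, in electronic energy at B3LYP-D3(BJ)/def2-TZVP//B3LYP-D3(BJ)/def2-SVP in the gas phase. The next functional brings a reaction energy of -35.8 kcal/mol between the reactant and the product, each at its lowest located minimum, in electronic energy at M06-2X/6-311+G(d,p)//B3LYP-D3(BJ)/def2-SVP in the gas phase. On its second basis set, the step carries a reaction energy of -34.7 kcal/mol between the reactant and the product, each at its lowest located minimum, in electronic energy at M06-2X/def2-TZVP//B3LYP-D3(BJ)/def2-SVP in the gas phase. The series closes with a reaction energy of -36.4 kcal/mol between the reactant and the product, each at its lowest located minimum, in electronic energy at ωB97M-V/def2-TZVP//B3LYP-D3(BJ)/def2-SVP in the gas phase.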